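What happens to the barrier of this pyrazole ring closure when the trifluoromethyl group on the alkyne is replaced by a hydroxymethyl group?

Let us begin with the drawing, before any energy comes in: `c1ccc([N-:3][N+:8]#[CH:1])cc1.C[C:9]#[C:7]C(F)(F)F>>C[c:9]1[cH:1][n:8][n:3](-c2ccccc2)[c:7]1C(F)(F)F`. The nitrile imine `[CH:1]#[N+:8][N-:3]c1ccccc1` carries a phenyl group on N3 and a hydrogen on C1. The alkyne `C[C:9]#[C:7]C(F)(F)F` carries a methyl group on C9 and the trifluoromethyl group on C7, and in the other member, `C[C:9]#[C:7]CO`, C7 carries the hydroxymethyl group. Two bonds form, C1-C9 and N3-C7. The varied group therefore sits directly on an atom that gains a bond, and everything else in the two reactions is alike. In the products, `C[c:9]1[cH:1][n:8][n:3](-c2ccccc2)[c:7]1C(F)(F)F` and `C[c:9]1[cH:1][n:8][n:3](-c2ccccc2)[c:7]1CO`, the phenyl-bearing N3 is bonded to C7, the ring carbon that holds the varied group.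

The forecaster reasoned that the three fluorines would pull density out of the triple bond and lower its empty orbital. It argued that the orbital gap governing the barrier would shrink. It expected the hydroxymethyl group to behave as an almost neutral alkyl substituent. The forecaster concluded that the trifluoromethyl member would have the lower barrier, and it guessed a size for the gap.

Unless the sentence names something else, read every energy as electronic energy at ωB97M-V/def2-TZVP on geometries from B3LYP-D3(BJ)/def2-SVP in the gas phase and every barrier as measured from the separated molecules. The blind forecast that the trifluoromethyl member would have the lower barrier does not hold: the barrier in electronic energy above the separated molecules at ωB97M-V/def2-TZVP//B3LYP-D3(BJ)/def2-SVP in the gas phase for the hydroxymethyl member, 6.5 kcal/mol, is lower than that for the trifluoromethyl member, 8.0 kcal/mol. On the size of the gap, the blind forecast of 3.0 kcal/mol for the gap by which the trifluoromethyl member would lie below the other, both barriers taken in electronic energy above the separated molecules at ωB97M-V/def2-TZVP//B3LYP-D3(BJ)/def2-SVP in the gas phase, came out 4.5 kcal/mol too large. Set side by side, the barrier in electronic energy above the separated molecules at ωB97M-V/def2-TZVP//B3LYP-D3(BJ)/def2-SVP in the gas phase of the hydroxymethyl member lies 1.5 kcal/mol below that of the trifluoromethyl member.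

Now we can go through the transition states, one new bond at a time. Here by bond order is meant the Wiberg bond order in the IAO basis, by charge the IAO charge, at B3LYP-D3(BJ)/def2-SVP. Take N3-C7 to begin with, the bond that ends on the carbon bearing the varied group. N3-C7 at the transition state of the trifluoromethyl member, 2.48 Å, is shorter than that bond at the transition state of the hydroxymethyl member, 2.70 Å. The other new bond, C1-C9, ends on the carbon with the methyl group. C1-C9 at the transition state of the hydroxymethyl member, 2.18 Å, is shorter than that bond at the transition state of the trifluoromethyl member, 2.29 Å. As for progress along the path, C1-C9 and N3-C7 are about equally far along at the transition state of the trifluoromethyl member, and the transition state is early in both members.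

Where does the step end? The reaction energy in electronic energy between the separate, relaxed molecules of the two sides at ωB97M-V/def2-TZVP//B3LYP-D3(BJ)/def2-SVP in the gas phase for the trifluoromethyl member, -107.9 kcal/mol, and that for the hydroxymethyl member, -108.3 kcal/mol, are about the same. The barriers can also be read from the energies on the geometries themselves: the barrier in electronic energy above the separated molecules at B3LYP-D3(BJ)/def2-SVP in the gas phase for the trifluoromethyl member, 3.9 kcal/mol, is higher than that for the hydroxymethyl member, -0.7 kcal/mol.

That leaves the charges on the reacting atoms, and we can walk around them in turn. At the carbon with the varied group and its nitrogen partner, the charge on C7 at the transition state of the hydroxymethyl member, -0.04 e, is more positive than that at the transition state of the trifluoromethyl member, -0.13 e, and the charge on N3 at the transition state of the trifluoromethyl member, -0.17 e, is more positive than that at the transition state of the hydroxymethyl member, -0.22 e. At the carbon end of the nitrile imine, the charge on C1 at the transition state of the trifluoromethyl member, -0.15 e, is more negative than that at the transition state of the hydroxymethyl member, -0.10 e. The remaining reacting atom is the alkyne carbon with the methyl group: the charge on C9 at the transition state of the hydroxymethyl member, -0.05 e, is more negative than that at the transition state of the trifluoromethyl member, 0.01 e.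

Does the charge on C9 go along with the barrier in this pair?

In this pair the lower barrier in electronic energy above the separated molecules at ωB97M-V/def2-TZVP//B3LYP-D3(BJ)/def2-SVP in the gas phase goes with the more negative charge on C9 at the transition state.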